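`CC(C)Cc1cc[c:2](-[c:4]2[n:3][o:1][c:5](=O)[o:7]2)s1`

The carbon C2 belongs to a thiophene ring and stands next to the ring sulfur, and the other carbon next to that sulfur carries an isobutyl group. The thiophene ring bears a second five-membered ring. Its atoms are C4, N3, O1, C5 and O7. C2 is joined to C4, and C4 has N3 and O7 as its neighbours in the ring. O1 links N3 to C5, C5 carries a carbonyl oxygen, and O7 closes the ring back to C4. The step as drawn is `CC(C)Cc1cc[c:2](-[c:4]2[n:3][o:1][c:5](=O)[o:7]2)s1>>CC(C)Cc1cc[c:2]([N:3]=[C:4]=[O:7])s1.O=[C:5]=[O:1]`. As drawn, from left to right, this step is a loss of carbon dioxide from a dioxazolone to an isocyanate (the Lossen type). In the drawing, C2-N3 forms, while C2-C4, N3-O1 and C5-O7 break. The thiophene carbon C2 moves from C4 to N3. N3, C4 and O7 make up the isocyanate chain, and C5 and O1 leave as carbon dioxide.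

From these structures the forecaster reasoned that N3-O1 was the weakest bond of the ring and would start the change. It reasoned that C5-O7 would give way only once N3-O1 had stretched. The forecaster pictured a path with two stages: nitrogen-oxygen cleavage would come first, and migration with loss of carbon dioxide would come second. The forecaster judged that the transition state would be early because it would be reached largely through one bond elongation. The forecaster inferred the height of the barrier from the sustained heating that this ring should need.

The setting, unless another is named: electronic energy, B3LYP-D3(BJ)/def2-SVP, the gas phase, with a barrier measured from the minimum at the reactant end of the path. By bond order is meant the Wiberg bond order in the IAO basis. The atoms to follow are N3, with its neighbours C2 and O1, and C5, with its neighbour O7. 1% of the way along the stretch of the path in which the bonds change, the electronic energy at B3LYP-D3(BJ)/def2-SVP in the gas phase lies 10.2 kcal/mol above the minimum at the reactant end of the path; C2-N3 measures 2.37 Å (bond order 0.02), C2-C4 measures 1.48 Å (1.03), N3-O1 measures 1.48 Å (0.94), C5-O7 measures 1.49 Å (0.85).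

How do the bonds around N3 and C5 relate in time: do they change together or one after the other? Along the path C2-N3 lags behind N3-O1, and along the path C5-O7 changes before C2-C4. On the sequence inside the ring, the blind forecast that N3-O1 would change before C5-O7 along the path has the numbers leaning against it: they put C5-O7 slightly ahead at the transition state, though not by enough on every measure for a firm call. As to the overall form of the path, the forecast that the path would run in two stages does not hold: the path has a single stage.

Where does the transition state lie? The transition state comes at 32% of the stretch of the path in which the bonds change. With C2, N3, O1 and O7 again in view, 32% of the way along the stretch of the path in which the bonds change, the electronic energy at B3LYP-D3(BJ)/def2-SVP in the gas phase lies 39.6 kcal/mol above the minimum at the reactant end of the path; C2-N3 measures 2.10 Å (bond order 0.21), C2-C4 measures 1.50 Å (0.90), N3-O1 measures 1.95 Å (0.34), C5-O7 measures 2.02 Å (0.26). On the placing of this saddle point, the blind forecast that the transition state would be early does not hold: judged by how far the bond changes have come at the transition state, 44% on average (under 40% early, over 60% late), the transition state is central; the per cent of the stretch says where it lies on the way, which is another measure.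

For the climb to this saddle point, the calculation offers a barrier that comes to 43.3 kcal/mol in electronic energy above the minimum at the reactant end of the path at ωB97M-V/def2-TZVP//B3LYP-D3(BJ)/def2-SVP in the gas phase. Next to it stands a barrier that comes to 39.6 kcal/mol in electronic energy above the minimum at the reactant end of the path at B3LYP-D3(BJ)/def2-SVP in the gas phase. The blind forecast of 28.0 kcal/mol for the barrier in electronic energy above the minimum at the reactant end of the path at B3LYP-D3(BJ)/def2-SVP in the gas phase proved 11.6 kcal/mol too low.

The point at 32% of the stretch of the path in which the bonds change is not the path's end: its energy stands 82.8 kcal/mol above the minimum at the product end of the path. The step has a reaction energy of -43.2 kcal/mol in electronic energy between the minima at the two ends of the path at B3LYP-D3(BJ)/def2-SVP in the gas phase.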